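`C1CC([C:3]#[N+:9][S-:2])C1.CS[CH:8]=[CH2:5]`

A cyclobutyl group sits on C3 and a methylthio group sits on C8 in the reaction `C1CC([C:3]#[N+:9][S-:2])C1.CS[CH:8]=[CH2:5]>>CS[C@@H:8]1[S:2][N:9]=[C:3](C2CCC2)[CH2:5]1`. The step drawn here, read from left to right, is a 1,3-dipolar cycloaddition of a nitrile sulfide to an alkene. The reactant `[S-:2][N+:9]#[C:3]C1CCC1` is built on the atom chain C3, N9, S2, with a triple bond C3-N9, a formal positive charge on N9 and a formal negative charge on S2. Its cyclobutyl group is a four-membered carbon ring. The other reactant, `[CH2:5]=[CH:8]SC`, is methyl vinyl sulfide: its double bond C5-C8 has a terminal methylene carbon, C5, at one end and C8, which carries one hydrogen and the methylthio group, at the other. The product, `CS[C@H:8]1[CH2:5][C:3](C2CCC2)=[N:9][S:2]1`, is a single neutral molecule containing a five-membered ring. Two bonds form: C3-C5 is a new bond between the nitrile carbon and the methylene end of the alkene, and S2-C8 is a new bond between the terminal sulfur and the alkene carbon bearing the methylthio group. C3-N9 drops to a double bond, and C5-C8 drops to a single bond. Neither formal charge remains in the product. There, C3 is an imine carbon carrying the cyclobutyl group, C5 is a ring methylene group, and C8 is a stereocentre on which S2 and the methylthio sulfur stand side by side. Energies, geometries and harmonic frequencies alike come from B3LYP-D3(BJ)/def2-SVP, gas phase; throughout this class two molecules become one; for both reaction energies the reactant side's energy is taken off the product side's: a difference between the separate, relaxed molecules of the two sides. In electronic energy the reaction energy is -45.9 kcal/mol, with zero-point energy -42.1 kcal/mol: this step's correction comes to +3.8 kcal/mol. Zero-point energy is what vibrations hold even at absolute zero; two molecules end as one, so free motion has turned into further vibrations, and the product side holds more zero-point energy. Whatever the class, over 22,029 computed steps in which two molecules become one, the largest with 28 non-hydrogen atoms, the corrections centre on a median of +4.5 kcal/mol, with four in five between +3.4 kcal/mol and +5.6 kcal/mol; for a step whose class is not counted, that gives: electronic reaction energy plus 4.5 kcal/mol, margin 1.1 kcal/mol. That margin comes from the classes counted, most of them cycloadditions, and holds less often outside them. In this one class 792 steps are counted: median correction +3.8 kcal/mol, four fifths of them between +3.3 kcal/mol and +4.6 kcal/mol; the step told here stands inside that range. On a further step of the class the estimate of the reaction energy with zero-point energy is its electronic reaction energy plus 3.8 kcal/mol, give or take 0.8 kcal/mol (how far that range reaches from its median); what the margin covers is the correction's spread, not the error of a reaction energy. The coarser rule, worked on this step, gives -41.4 kcal/mol where the calculation has -42.1 kcal/mol: 0.7 kcal/mol apart, inside the coarser rule's margin of 1.1 kcal/mol. With the class's median, -45.9 kcal/mol plus 3.8 kcal/mol, the estimate for this step, -42.1 kcal/mol, meets the computed value to the tenth; here the class's rule comes nearer.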